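The bonds that have to be made and broken in this case are named by the atom labels of the reaction as drawn, `C[n:6]1[n:7][n:8][c:9](-c2ccc(C3CCC3)cc2)[n:2]1>>C[N-:6][N+:2]#[C:9]c1ccc(C2CCC2)cc1.[N:7]#[N:8]`. The step drawn here, read from left to right, is a loss of dinitrogen from a 2,5-disubstituted tetrazole to a nitrile imine. Two bonds break, C9-N8 and N6-N7, and both lie in the ring of the reactant. That ring is five-membered and runs from N6 through N7, N8, C9 and N2 back to N6; it holds four nitrogen atoms and one carbon atom. No pair of atoms that is unbonded in the reactant is joined in the products. The two remaining changes concern ring bonds that stay in place: C9-N2 and N7-N8 are both ring bonds of the tetrazole on the left, and both are drawn as triple bonds on the right. Substituents stand on two ring atoms. N6 carries the methyl group, and C9 carries a phenyl ring with a cyclobutyl group at the para position. N2, N7 and N8 carry no substituent. N2 stands between N6 and C9, while N7 and N8 are neighbours on the opposite side of the ring. With C9-N8 and N6-N7 broken, N7 and N8 depart as dinitrogen, bonded to nothing else. The open chain left behind has a triple bond between C9 and N2, a formal positive charge on N2, and a formal negative charge on N6, which keeps its methyl group and its bond to N2. The phenyl ring stays on C9, and the cyclobutyl group is drawn unchanged on both sides. Counted from the reactant at its lowest located minimum: electronic energies, gas phase, geometries from B3LYP-D3(BJ)/def2-SVP throughout. Between M06-2X/def2-TZVP and ωB97M-V/def2-TZVP this step's barrier moves by +1.1 kcal/mol: from 50.5 kcal/mol to 51.6 kcal/mol. For that change the class's median is +1.3 kcal/mol over 171 steps computed alike; eight of ten lie between +0.7 kcal/mol and +1.8 kcal/mol; this step lies inside that span. Add the class's median to a barrier at M06-2X/def2-TZVP: in eight of ten or more of these steps the sum lay within 0.6 kcal/mol of the barrier at ωB97M-V/def2-TZVP; on a next step of the class allow for as much. For this step the sum is 51.8 kcal/mol and the barrier at ωB97M-V/def2-TZVP 51.6 kcal/mol: 0.2 kcal/mol apart, within the allowance; taken as it is, the barrier at M06-2X/def2-TZVP misses that at ωB97M-V/def2-TZVP by 1.1 kcal/mol; this step is one of the 171 steps counted.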